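`C/[N+:7]([O-:2])=[CH:9]/C1CC1.CCC[C:6]#[N:8]`

Good morning, everyone; look with me at the ring of five atoms in which the bonds change: O2, N7, C9, N8 and C6, in the step `C/[N+:7]([O-:2])=[CH:9]/C1CC1.CCC[C:6]#[N:8]>>CCC[C:6]1=[N:8][C@H:9](C2CC2)[N:7](C)[O:2]1`. The step drawn here, read from left to right, is a 1,3-dipolar cycloaddition of a nitrone to a cyano group.

Now read the drawing with me. On the left, N7 bears a methyl group and a formal positive charge, is joined to O2, which bears a formal negative charge, and has a double bond to C9. C9 carries a cyclopropyl ring and one hydrogen. The other molecule has a cyano group, C6 triple-bonded to N8, with a propyl chain on C6.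

What has to happen? Two bonds form: C9-N8 and O2-C6. C9-N7 drops to a single bond. N8-C6, triple on the left, stands as a double bond in the product.

How high is the barrier, then? And when you quote a barrier for one saddle point, which number do you mean? Let us fix our terms before any figure appears. Energies are given in electronic energy at ωB97M-V/def2-TZVP//B3LYP-D3(BJ)/def2-SVP in the gas phase and a barrier is counted from the separated molecules, unless something else is named. For this step the calculation finds a barrier that comes to 12.8 kcal/mol above the separated molecules, in electronic energy at ωB97M-V/def2-TZVP//B3LYP-D3(BJ)/def2-SVP in the gas phase.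

Is that the whole answer? Keep the geometries and change only the method behind the energy. Side by side, the barrier in electronic energy above the separated molecules in the gas phase, always with the saddle point and the minima on both sides as optimised at B3LYP-D3(BJ)/def2-SVP, comes to 9.8 kcal/mol at B3LYP-D3(BJ)/def2-SVP, 15.4 kcal/mol at B3LYP-D3(BJ)/def2-TZVP, 15.4 kcal/mol at ωB97X-D/6-311+G(d,p), 16.6 kcal/mol at ωB97X-D/def2-TZVP and 12.8 kcal/mol at ωB97M-V/def2-TZVP.

Now compare these figures with the level that made the geometries. What does each change come to? Going from B3LYP-D3(BJ)/def2-SVP to B3LYP-D3(BJ)/def2-TZVP//B3LYP-D3(BJ)/def2-SVP, in electronic energy in the gas phase, raises the barrier, counted from the separated molecules, by 5.6 kcal/mol. Next, going from B3LYP-D3(BJ)/def2-SVP to ωB97X-D/6-311+G(d,p)//B3LYP-D3(BJ)/def2-SVP, in electronic energy in the gas phase, raises the barrier, counted from the separated molecules, by 5.6 kcal/mol. And going from B3LYP-D3(BJ)/def2-SVP to ωB97X-D/def2-TZVP//B3LYP-D3(BJ)/def2-SVP, in electronic energy in the gas phase, raises the barrier, counted from the separated molecules, by 6.8 kcal/mol.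

Where does the step lead? You arrive at the closed ring of the product. The path has a -17.3 kcal/mol reaction energy between the minima at the two ends of the path, in electronic energy at ωB97M-V/def2-TZVP//B3LYP-D3(BJ)/def2-SVP in the gas phase. It also has a -13.6 kcal/mol reaction energy between the minima at the two ends of the path, in electronic energy at B3LYP-D3(BJ)/def2-SVP in the gas phase.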